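`NC(=O)[N:4](O)[O:7][CH3:5]`

The bond C5-N4 has to be made and the bond C5-O7 broken: what barrier does the calculation give for `NC(=O)[N:4](O)[O:7][CH3:5]>>NC(=O)[N+:4](O)([O-:7])[CH3:5]`, and where does this step stand within its class? The steps of one class all share one pattern of changing bonds between the same elements; in this step a carbon-nitrogen bond forms and a carbon-oxygen bond breaks; the members are steps that start from one molecule, taken from two public data sets and computed anew. Membership goes by the changing bonds and by which of them share an atom, not by what else the molecule bears; the largest member has 10 non-hydrogen atoms. The reactant is one neutral molecule, and no second molecule takes part. N4 carries three groups: a hydroxyl group, a carbonyl carbon with an amino group on it, and O7. O7 links N4 to C5, the carbon of a methyl group, and neither N4 nor O7 bears a formal charge. The three reacting atoms are C5, N4 and O7, and C5 is the atom that changes its partner, passing from oxygen to nitrogen with its three hydrogens. At the saddle point these atoms form a ring of three atoms. The product `[CH3:5][N+:4]([O-:7])(O)C(N)=O` has the new C5-N4 bond. N4 now bears four groups, the methyl group among them, and a formal positive charge. O7 is now bonded to N4 alone and bears a formal negative charge. Gas phase, electronic energies, barriers from the minimum at the reactant end of the path; the geometries come from B3LYP-D3(BJ)/def2-SVP. This step's barrier reads 70.9 kcal/mol at B3LYP-D3(BJ)/def2-SVP and 70.5 kcal/mol at ωB97M-V/def2-TZVP, a move by -0.4 kcal/mol. The 120 steps of its class computed alike show -0.6 kcal/mol in the median for that change, eight of ten between -2.1 kcal/mol and +3.6 kcal/mol: this step lies inside that span. The class moves by -0.6 kcal/mol in the median, by less than its allowance; on a single step the median may help or not; for a next step computed alike expect the barrier at ωB97M-V/def2-TZVP within 4.2 kcal/mol of its barrier at B3LYP-D3(BJ)/def2-SVP plus the class's median: eight of ten or more of the counted steps lay inside. Taken as it is, this step's barrier at B3LYP-D3(BJ)/def2-SVP misses the one at ωB97M-V/def2-TZVP by 0.4 kcal/mol; with the median added it reads 70.3 kcal/mol and misses by 0.2 kcal/mol: within the allowance. This step is one of the 120 steps counted.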